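Here are the bonds you have to make and break, with every reacting atom labelled: `CC(=O)[CH:5]=[N+:6]=[N-:3].CN(C)[CH:2]=[CH2:1]>>CC(=O)[C@@H:5]1[N:6]=[N:3][C@H:2](N(C)C)[CH2:1]1`. What has to be made? Two new bonds, C5-C1 and N3-C2. What has to be broken? As drawn, no pair of bonded atoms comes apart. Two double bonds give way instead: C5-N6 drops to a single bond, and C1-C2 drops to a single bond.

Now look at each molecule in turn. The diazo ketone `CC(=O)[CH:5]=[N+:6]=[N-:3]` holds a chain of three atoms, C5, N6 and N3. C5 carries the acetyl group and one hydrogen, N6 bears the formal plus charge, and N3 bears the formal minus charge. The second molecule, `[CH2:1]=[CH:2]N(C)C`, holds the double bond C1-C2. C1 is a methylene end, and C2 carries one hydrogen and the dimethylamino group.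

Which end meets which? You have two ends on the chain, C5 and N3, and two ends on the double bond, C1 and C2. Two pairings exist, and the reaction as drawn takes one of them: C5 pairs with C1, and N3 pairs with C2.

What do you get? You get `CC(=O)[C@H:5]1[CH2:1][C@@H:2](N(C)C)[N:3]=[N:6]1`, a ring of five atoms that runs C5, N6, N3, C2, C1. C1 is now a methylene group between C5 and C2. The acetyl group stays on C5 and the dimethylamino group stays on C2, and each of these two ring carbons keeps one hydrogen. Both are stereocentres in the product as drawn. The formal charges on N6 and N3 are gone, and the ring as drawn carries none.

Both new bonds form in the same step. What shape does the transition state have? In it the acetyl carbonyl group is s-cis to the reacting C5-N6 double bond, and the reacting atoms form a ring of five atoms. So how high is the pass that leads to the ring?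

Energies are electronic, at B3LYP-D3(BJ)/def2-SVP; the barrier is counted from the complex of the two partners; each number in a solvent rests on single points at the gas-phase geometries and is set against the gas phase; 0.5 kcal/mol or less counts as about the same. The calculation finds a barrier of 25.0 kcal/mol in the gas phase for this step. In acetonitrile the conductor-like model lowers the barrier by 0.6 kcal/mol and SMD lowers it by 0.7 kcal/mol. In toluene the conductor-like model lowers the barrier by 0.3 kcal/mol and SMD lowers it by 0.1 kcal/mol: both count as about the same as in the gas phase. In the conductor-like model the barrier comes out about the same in acetonitrile and in toluene: 0.3 kcal/mol apart. Charges are IAO charges. The labelled atoms are C5 with its acetyl group, N6 and N3 of the diazo unit, C2 with its dimethylamino group and the methylene carbon C1; C5-C1 and N3-C2 form, C5-N6 and C1-C2 drop to single bonds, and N6-N3 is drawn as a double bond on both sides of the arrow. Signs aside, the labelled atoms bear 0.34 e less charge at the transition state than at the reactant end of the path. In every 100 steps computed alike whose labelled atoms bear over 0.10 e less charge, signs aside, at the transition state, acetonitrile in the conductor-like model lowers the barrier in 31, raises it in 33 and leaves it about the same in 36: this step belongs to the 31 with the lower barrier; in SMD acetonitrile lowers this step's barrier.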